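Bonds form and break here around a cobalt hydride that holds a terminal alkene side-on: `[CoH:5]<-1(<-[CH2:1]=[CH:4]1CCCC[C@@H]1N(C(C1)=O)Cc1nnn(c1)-c1cc(ccc1)Cl)(<-[C-]#[O+])(<-[P:3](C)(C)C)<-[C-]#[O+]>>[Co:5](<-[P:3](C)(C)C)(<-[C-]#[O+])([C@@H:4](CCCC[C@@H]1N(C(C1)=O)Cc1cn(-c2cc(ccc2)Cl)nn1)[CH3:1])<-[C-]#[O+]`. C1-H5 forms while Co5-H5 and Co5-C1 turn into an agostic contact. What happens here is an insertion of an alkene into a cobalt-hydrogen bond that gives the branched alkyl. The ligands on Co5 at the start include trimethylphosphine and two carbon monoxide ligands. The chain on C4 ends in a lactam ring whose nitrogen carries, through a methylene, a triazole with a chlorophenyl group. OrbMol v2 (a neural network potential) provided both energies and geometries; OrbMol v2 imitates ωB97M-V/def2-TZVPD, and a small network trained at this level on similar steps corrected both geometries and energies. The complex was taken as a singlet throughout.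

The forecaster was given the drawing, the kind of step, the method and a note on the starting form, but no number. The forecaster weighed the exchange of bonds first and judged that a strong carbon-hydrogen bond and a cobalt-carbon bond, replacing the cobalt-hydrogen bond and the side-on hold, favoured the product. It reasoned against this that the saturated five-coordinate start lost its filled shell on becoming a four-coordinate, electron-poor alkyl, with the branched carbon crowded beside the phosphine and the carbonyls, and it expected these terms nearly to cancel, leaving the step slightly uphill. It held that the phosphine weakened the cobalt-hydrogen bond and made H5 more hydridic, while the carbonyls withdrew charge and, it mistakenly thought, partly held the alkene by back-bonding; in fact they compete with the alkene for cobalt's back-donation. It named the main cost as the turn of the alkene into the plane of the cobalt-hydrogen bond, with some back-donation lost as H5 moved over, and it judged that the unhindered C1 lay within easy reach and that the long chain stayed remote. From this it expected a modest barrier. For the saddle point it pictured a tight four-centred arrangement with H5 still firmly on cobalt, the cobalt-hydrogen distance stretched only slightly and the new carbon-hydrogen distance still long, as in an early-to-middle hydride transfer.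

The calculated path begins with the placing of the ligands. At the start P3 stands opposite H5 on Co5, and at the end it stands beside H5. The alkene starts turned across the bond from Co5 to H5 and has not fully lined up at the transition state. The moving hydrogen comes next. At the start Co5-H5 is 1.46 Å, at the saddle point 1.50 Å, at the end 1.73 Å. The guess for Co5-H5 in the transition state, 1.52 Å, turned out 0.02 Å too long. C1-H5 is 1.60 Å in the transition structure and 1.17 Å at the end. The forecast of 1.70 Å for C1-H5 in the transition structure ended up 0.10 Å too long. Co5-C1 moves from 2.05 Å through 2.09 Å in the transition state to 2.19 Å. At the end H5 and C1 are held by Co5 in an agostic contact that is not drawn. Co5-C4 goes from 2.05 Å at the saddle to 1.96 Å at the end, and C4-C1 is 1.40 Å at the start, 1.41 Å in the transition structure and 1.50 Å at the end. Within the core of Co5, C4, C1 and H5, the angle C4-Co5-H5 measures 86° at the saddle point, and at the transition state the angle Co5-H5-C1 comes to 85°. On the phosphine side, at the saddle point Co5-P3 stands at 2.17 Å; it is 2.23 Å at the start and 2.19 Å at the end.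

The energies follow. Barriers count from the starting form, in gas-phase electronic energy. The step passes over a 12.1 kcal/mol barrier. The barrier is that of a single starting conformer. The guess of 10.5 kcal/mol for the barrier lay 1.6 kcal/mol too low. Counted from the start, the final form is 4.9 kcal/mol higher. On the end minus the start the forecaster gave 2.0 kcal/mol, which is 2.9 kcal/mol too low. Zero-point energy is missing from the electronic energies, and a hydrogen moves in this step. One arrangement of the ligands was computed, and no other reactive group of the molecule was examined. Only this one step of the cycle was computed. The calculation did not choose which carbon ends on cobalt; the drawing set it.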